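Take a look at this reaction with me: `CC[C:3](C)=[N+:4]=[N-:6].CO[C:8]#[CH:5]>>CC[C@:3]1(C)[N:4]=[N:6][C:8](OC)=[CH:5]1`.

Two bonds have to be made, C3-C5 and N6-C8, and nothing in the drawing is broken outright. What else has to change? C3-N4 drops to a single bond, and C5-C8 drops to a double bond. N4-N6 is drawn as a double bond on both sides of the arrow.

Now take the partners one at a time. What is on the left? A diazo compound: C3 carries an ethyl group and a methyl group and is joined by a double bond to N4. N4 bears the formal plus charge, and N6, at the far end, bears the formal minus charge. You have a chain of three atoms, and its two ends are C3 and N6. And the second partner? An alkyne: C8 carries the methoxy group through its oxygen, C5 carries a hydrogen, and the two are joined by a triple bond.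

Which end meets which? Read the labels. C3 goes to C5, the carbon with the hydrogen, and N6 goes to C8, the carbon with the methoxy group. The two ends of the chain add across the two ends of the triple bond, and this is a cycloaddition. At the saddle point, C3, N4, N6, C8 and C5 form a ring of five atoms.

What do you get in the product? Walk round the drawn ring: C3, N4, N6, C8, C5 and back to C3, five atoms, three carbons and two nitrogens. N4 and N6 are joined by a double bond, C8 and C5 are joined by a double bond, and the drawing has no formal charges left. C3 has four single bonds, to the ethyl group, the methyl group, N4 and C5, and the product is drawn with one configuration at that centre.

No structure was relaxed in a solvent: each number there rests on single points at the gas-phase geometries and is set against the gas phase; energies are electronic, at B3LYP-D3(BJ)/def2-SVP, the barrier counted from the complex of the two partners; 0.5 kcal/mol or less counts as about the same. In the calculation, this step has a barrier of 15.6 kcal/mol in the gas phase. For acetonitrile, the conductor-like model lowers the barrier by 0.3 kcal/mol; SMD lowers it by 0.7 kcal/mol: the first counts as about the same as in the gas phase. For toluene, the conductor-like model lowers the barrier by 0.1 kcal/mol; SMD lowers it by 0.5 kcal/mol: both count as about the same as in the gas phase. Acetonitrile and toluene leave the barrier about where the other does, 0.2 kcal/mol apart, both in the conductor-like model. By charge is meant the IAO charge. The labelled atoms are C3, the carbon bearing the ethyl and methyl groups, the chain atoms N4 and N6, and the alkyne carbons C8 and C5; at them C3-C5 and N6-C8 form, C3-N4 drops to a single bond and C5-C8 drops to a double bond. The labelled atoms bear 0.20 e less charge, whatever its sign, at the transition state than at the reactant end of the path. In every 100 steps computed alike whose labelled atoms bear over 0.10 e less charge, signs aside, at the transition state, acetonitrile in the conductor-like model lowers the barrier in 31, raises it in 34 and leaves it about the same in 35: this step belongs to the 35 with about the same barrier; in SMD acetonitrile lowers this step's barrier.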